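`c1ccc([C@@H:8]2[C:7](c3ncco3)=[CH:4][CH2:2][N:5]=[N:3]2)cc1`

A phenyl ring stands on C8 and an oxazole ring on its neighbour C7 in the labelled reaction `c1ccc([C@@H:8]2[C:7](c3ncco3)=[CH:4][CH2:2][N:5]=[N:3]2)cc1>>c1ccc(/[CH:8]=[C:7](/c2ncco2)[CH:4]=[CH2:2])cc1.[N:3]#[N:5]`. The oxazole ring is joined to C7 through the carbon that lies between its nitrogen and its oxygen. Besides the phenyl ring, C8 carries one hydrogen and is bonded to N3. C7 is doubly bonded to C4, which carries one hydrogen, and C2 is a methylene group bonded to C4 and to N5. N3 and N5 are joined by a double bond, and the six atoms C8, C7, C4, C2, N5 and N3 make up a six-membered ring. Each nitrogen therefore has one single bond to carbon and one double bond to the other nitrogen. Each of these two carbon-nitrogen single bonds starts at a carbon next to the ring alkene: C8 on the side of C7, C2 on the side of C4. No atom carries a formal charge on either side of the reaction.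

On the right-hand side the ring is gone. The two nitrogen atoms stand apart as a molecule of dinitrogen, and the four carbons form an open chain in the order C8, C7, C4, C2. Two bonds of the ring must break to free the nitrogen atoms: C8-N3 breaks and C2-N5 breaks. C7 and C4, the alkene carbons of the ring, become the inner carbons of a diene, and C8 and C2 become its outer ends. The phenyl ring thus ends on an outer carbon of the diene, and the oxazole ring on an inner one. How high is the saddle point on the way from the ring to these two products?

Each number in a solvent rests on single points at the gas-phase geometries, in electronic energy at B3LYP-D3(BJ)/def2-SVP, and is set against the gas phase; the barrier is counted from the minimum at the reactant end of the path; up to 0.5 kcal/mol counts as about the same. The calculated path from the ring to the diene and dinitrogen has a barrier of 9.7 kcal/mol in the gas phase. Acetonitrile raises the barrier by 2.3 kcal/mol in the conductor-like model and raises it by 3.0 kcal/mol in SMD. Toluene raises the barrier by 1.3 kcal/mol in the conductor-like model and raises it by 1.5 kcal/mol in SMD. Of the two solvents in the conductor-like model, acetonitrile gives the higher barrier, by 1.0 kcal/mol. Charges are IAO charges. The labelled atoms are, as drawn, the ring atoms C8, C7, C4, C2, N5 and N3: C8-N3 and C2-N5 break, C8-C7 and C4-C2 each rise to a double bond, C7-C4 drops to a single bond and N5-N3 rises to a triple bond. Signs aside, the labelled atoms bear about as much charge at the transition state as at the reactant end of the path. Take 100 steps computed alike whose labelled atoms bear about as much charge, signs aside, at the transition state: acetonitrile in the conductor-like model lowers the barrier in 46 of them, leaves it about the same in 36 and raises it in 18; this step is among the 18 with the higher barrier; in SMD acetonitrile raises this step's barrier.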